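`COC(=O)[N-:5]/[N+:2](C)=[N:4]/C.C[C:8]#[CH:9]`

Two bonds have to be made, N4-C8 and N5-C9, in the reaction drawn as `COC(=O)[N-:5]/[N+:2](C)=[N:4]/C.C[C:8]#[CH:9]>>COC(=O)[N:5]1[N:2](C)[N:4](C)[C:8](C)=[CH:9]1`. The step drawn here, read from left to right, is a 1,3-dipolar cycloaddition of an azimine to an alkyne. No pair of atoms bonded on the left is parted on the right: N4-N2, a double bond in the azimine, drops to a single bond, and C8-C9, a triple bond in the alkyne, is a double bond in the product. The azimine `C/[N:4]=[N+:2](\C)[N-:5]C(=O)OC` is an open chain of three nitrogens. N4 carries a methyl group, the central N2 carries a methyl group and the formal positive charge, and N5 carries the formal negative charge and a methoxycarbonyl group. The alkyne `[CH:9]#[C:8]C` is propyne, with a methyl group on C8 and a hydrogen on C9. The product `COC(=O)[N:5]1[CH:9]=[C:8](C)[N:4](C)[N:2]1C` is a neutral five-membered ring of three nitrogens and two carbons, with no formal charge on any atom. Methyl groups stand on the three neighbouring ring atoms N2, N4 and C8, and the methoxycarbonyl group on N5 stands next to C9, the ring atom that bears a hydrogen. A reaction energy is the difference between the separate, relaxed molecules of the two sides; the comparison is of electronic energies in the gas phase; both levels are run on one set of geometries, from B3LYP-D3(BJ)/def2-SVP. The reaction energy of this step is -64.9 kcal/mol at B3LYP-D3(BJ)/def2-SVP, -55.6 kcal/mol at B3LYP-D3(BJ)/def2-TZVP; that is a shift of +9.3 kcal/mol. Among the 413 steps counted for this class, the median shift is +9.5 kcal/mol, with eight of ten between +7.8 kcal/mol and +11.4 kcal/mol; this step, one of those counted, lies inside that span. On a further step of the class, its reaction energy at B3LYP-D3(BJ)/def2-SVP plus 9.5 kcal/mol stands for the one at B3LYP-D3(BJ)/def2-TZVP; 1.9 kcal/mol is the margin (how far that span reaches from its median); what the margin covers is the shift's spread among the counted steps, not the error of either level. This step by the rule: -64.9 kcal/mol plus 9.5 kcal/mol comes to -55.4 kcal/mol; the value computed at B3LYP-D3(BJ)/def2-TZVP is -55.6 kcal/mol, 0.2 kcal/mol away, inside the margin.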